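I start with what is drawn. The reactant is `C=[C:7]([CH:2]=O)/[C:4](N)=[CH:5]\C`. C7 carries a terminal methylene group, the formyl carbon C2, and C4. C4 bears an amino group and is doubly bonded to C5. C5 carries a methyl group. The product is `C=[C:7]=[C:4](N)[C@@H:5](C)[CH:2]=O`. There the formyl group sits on C5, and C7 is the middle carbon of an allene.

Now the bookkeeping. C2-C5 forms. C7-C2 breaks. C4-C7 rises to a double bond. C4-C5 drops to a single bond. The reacting atoms C2, C7, C4 and C5 close a ring of four atoms at the transition state. The formyl group travels from one end of a three-carbon unit to the other.

What would one expect from this alone? The forecaster reasoned that the amino group on C4 makes C5 a nucleophilic carbon and that the formyl carbon C2 is its electrophilic partner. It reasoned that the new bond would therefore develop before the old one lets go. The forecaster pictured the pair released at C7 then joining C4 to finish the allene, so it expected a single saddle but a path in two stages. The forecaster argued that the reactant is stabilised by conjugation between the amine side and the aldehyde (a mistake, as the two are only cross-conjugated) and that the product has given this up. The step should then be uphill, and the transition state was expected to be late. The forecaster thought a four-centre acyl shift costly even with this help, and it guessed a barrier on that footing.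

Now I walk the path. I need conventions before any number. For the energies: energies are given in electronic energy at B3LYP-D3(BJ)/def2-SVP in the gas phase, unless something else is named, and a barrier is counted from the minimum at the reactant end of the path. For the bonds: bond orders are Wiberg bond orders in the IAO basis.

I take a point near the start and look at the two bonds to C2. 24% into the stretch of the path in which the bonds change, the electronic energy at B3LYP-D3(BJ)/def2-SVP in the gas phase stands at 24.8 kcal/mol above the minimum at the reactant end of the path; C2-C5 is 2.38 Å long (bond order 0.12), C7-C2 is 1.52 Å long (0.94).

Next question: where is the top? In the calculation, the transition state lies at 61% of the stretch of the path in which the bonds change. The climb to it is a barrier in electronic energy above the minimum at the reactant end of the path at B3LYP-D3(BJ)/def2-SVP in the gas phase that comes to 55.6 kcal/mol. A second level on the same geometries yields a barrier in electronic energy above the minimum at the reactant end of the path at ωB97M-V/def2-TZVP//B3LYP-D3(BJ)/def2-SVP in the gas phase that comes to 56.9 kcal/mol. As for the height, the blind forecast of 38.0 kcal/mol for the barrier in electronic energy above the minimum at the reactant end of the path at B3LYP-D3(BJ)/def2-SVP in the gas phase lies 17.6 kcal/mol under the calculated value.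

How do the two bonds to C2 stand at that top? C2-C5 is further along than C7-C2 at the transition state. I want the halfway marks of both bonds. C2-C5 reaches half of its change at 52% of the stretch of the path in which the bonds change, and C7-C2 reaches half of its change at 68% of that stretch. Turning to the sequence: the blind forecast that C2-C5 would change before C7-C2 along the path holds: along the path C2-C5 changes before C7-C2.

I move past the top and look again at the formyl carbon and its two partners. 75% into the stretch of the path in which the bonds change, the electronic energy at B3LYP-D3(BJ)/def2-SVP in the gas phase stands at 48.3 kcal/mol above the minimum at the reactant end of the path; C2-C5 is 1.61 Å long (bond order 0.86), C7-C2 is 1.96 Å long (0.35).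

Two questions remain. One concerns the position of the saddle: the blind forecast that the transition state would be late does not hold: judged by how far the bond changes have come, the transition state is central. The forecast that the path would run in two stages does not hold: the path runs in one stage.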